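`CC(=O)[CH2:3][C:5]#[N:1]`

As drawn, the methylene carbon C3 stands between a ketone carbonyl carbon and the cyano carbon C5, and N1 is the terminal atom of the cyano group: `CC(=O)[CH2:3][C:5]#[N:1]>>CC(=O)[CH2:3][N+:1]#[C-:5]`. A class here gathers steps in which the same bonds change; in this step a carbon-nitrogen bond forms and a carbon-carbon bond breaks; its fellow members are steps that start from one molecule, from two public data sets, recomputed here. The sorting looks at the changing bonds and at which of them share an atom, at nothing beyond in the molecule; the members hold up to 10 non-hydrogen atoms.

What kind of molecule is the reactant? `CC(=O)[CH2:3][C:5]#[N:1]` is a nitrile and a methyl ketone at once, with six non-hydrogen atoms and no ring. C3 bears two hydrogens. On one side of C3 lies the carbonyl carbon, double-bonded to oxygen and bearing a methyl group. On the other side lies C5, joined to N1 by a triple bond, and N1 has no other neighbour. No atom in this molecule carries a formal charge.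

Which bonds change, and between which atoms? C3-C5 breaks and C3-N1 forms. One molecule goes in and one comes out, an isomer of the first. The attachment of the two-atom unit to C3 passes from C5 to N1.

What is new in the product? `[C-:5]#[N+:1][CH2:3]C(C)=O` is an isocyanide. C3 now bears N1 where it bore C5. N1 has two neighbours, C3 and C5, and a formal positive charge. C5 is terminal, with N1 as its single neighbour, and has a formal negative charge.

Barriers from the minimum at the reactant end of the path, in electronic energy, in the gas phase, on geometries optimised at B3LYP-D3(BJ)/def2-SVP. Between B3LYP/def2-SVP and B3LYP-D3(BJ)/def2-SVP this step's barrier moves by -0.4 kcal/mol: from 64.2 kcal/mol to 63.8 kcal/mol. Over 297 steps of the class, computed alike, that change has a median of -0.3 kcal/mol; its middle eight tenths run from -1.0 kcal/mol to +0.4 kcal/mol: this step lies inside that span. A small median move, -0.3 kcal/mol: the allowance is what to mind; for a next step of this class computed alike, add the class's median to its barrier at B3LYP/def2-SVP and allow 0.7 kcal/mol either way for the barrier at B3LYP-D3(BJ)/def2-SVP: in the class itself that held for eight of ten or more of the steps. With nothing added this step's barriers at B3LYP/def2-SVP and at B3LYP-D3(BJ)/def2-SVP lie 0.4 kcal/mol apart; the class's median added gives a sum of 63.9 kcal/mol, 0.1 kcal/mol away: within the allowance. This step belongs to the 297 steps counted.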